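Take this molecule: `C[C@H](Sc1cc(F)cc(F)c1Cl)[C:6](=[O:3])[N:5]([CH2:1][c:2]1nnc(N)o1)[CH2:4]c1ccc(C#N)cc1F`. Begin at the far end, with the phenyl ring bearing a chlorine and a pair of fluorines. That ring hangs from a sulfur, and the sulfur is bonded to a methine carbon that also carries a methyl group. The methine leads straight into the carbonyl carbon C6, with O3 on it, and C6 is bonded to the amide nitrogen N5. N5 holds both remaining arms: the methylene C1, which ends at C2 of an aminooxadiazole ring, and the methylene C4, which ends at a phenyl ring bearing a fluorine and a nitrile. C6-N5 is the moving part. No bond forms or breaks along the way, and start and end share this one drawing. The step is a rotation about the bond from carbon to nitrogen in a tertiary amide. The forecast comes first, and the calculation follows it. OrbMol v2 (a neural network potential) supplied both energies and geometries.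

The forecaster was given the drawing, the type of step and a note on the start, and no number. The forecaster reasoned that C6-N5 was a partial double bond, fed by the nitrogen lone pair flowing into the carbonyl, and that turning it would break that overlap, with a plain tertiary amide in the gas phase, where nothing around it steadied its polar ground state, as the starting figure. That figure was then marked down, as both methylene groups on N5 carried electron-poor rings that weakened the donation from nitrogen, and the branched carbon beside C6 crowded the ground state against whichever methylene lay on its side, a strain that twisting would partly relieve. The sulfur's mild pull on electrons was judged to be partly offset by a carbonyl that demanded more donation, and crowding at the saddle was thought modest, as the nitrogen would pyramidalise and its substituents splay apart. With C1 on the oxygen side, its acidic methylene hydrogens seemed able to touch O3 favourably, while the fluorobenzyl group might enjoy an attractive contact with the aryl sulfide ring, and the swap would lose a little of both, leaving the end slightly higher. At the saddle, C6-N5 was expected to lose its double-bond character and stretch.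

The zero is the first minimum, in gas-phase electronic energy. The computation shows a 22.0 kcal/mol barrier for the turn. The barrier rests on a single initial conformer. The step ends 2.4 kcal/mol above its start, leaving a barrier of 19.6 kcal/mol for the way back. The side of O3 is held by C1 at the outset and by C4 at the finish. C6-N5 passes from 1.37 Å through 1.44 Å at the top to 1.37 Å. At the top C6-O3 measures 1.20 Å; it is 1.22 Å at the outset and 1.22 Å at the finish. At the outset the angle sum at N5 is 360°, at the top about 340°, at the finish 359°.

At the top the torsion O3-C6-N5-C1 comes to 74°; it is about -5° at the outset and about -175° at the finish, and the dihedral angle O3-C6-N5-C4 moves from about 170° at the outset to -56° at the top and to about -10° at the finish. At the top both groups on N5 lean toward O3, one on each face of the carbonyl plane. The group joined through N5-C1 turns as well: the torsion angle C6-N5-C1-C2 reads 165° at the top, against about 110° at the outset and about 100° at the finish. A turn about N5-C4 comes with the motion. Only one of the two paths over the top was computed. The forecast is read here against the one path on the page. OrbMol v2 aims to copy ωB97M-V in def2-TZVPD.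

On the barrier the forecaster gave 15.5 kcal/mol, which is 6.5 kcal/mol too low. The guess for end minus start, 0.7 kcal/mol, ended up 1.7 kcal/mol too low. For the axis at the saddle point the guess was 1.45 Å, 0.01 Å too long.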